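I start from the four-membered ring on the left of `C[C@@H:1]1[C:7](=O)[CH:4]=[C:3]1c1ccccc1F>>C/[CH:1]=[C:3](\c1ccccc1F)[CH:4]=[C:7]=O`. C1 carries a methyl group and a hydrogen. It is the one ring carbon with four single bonds. Its ring neighbours are C7, the carbonyl carbon, and C3. C3 carries a phenyl ring with fluorine on the ortho carbon. C4 bears one hydrogen and stands between C3 and C7. The ring double bond is C4-C3.

What must change? I go through the bonds. C7-C1 breaks, and the ring opens. C3-C1 rises to a double bond. C4-C3 drops to a single bond. C7-C4 rises to a double bond. The oxygen stays on C7, and the methyl group stays on C1. I commit to that reading.

As drawn, from left to right, this step is an electrocyclic ring opening of a cyclobutenone to a vinylketene.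

The saddle point and the minima on both sides were optimised at B3LYP-D3(BJ)/def2-SVP. Every other level here is a single point on those structures. Two questions are open. How high is the barrier at each level? And how far does each single point stand from the level of the optimisation?

Now I need an energy. Unless something else is named, an energy here is an electronic energy at B3LYP-D3(BJ)/def2-SVP in the gas phase, and a barrier is counted from the reactant at its lowest located minimum. The calculation gives a 26.0 kcal/mol barrier above the reactant at its lowest located minimum, in electronic energy at B3LYP-D3(BJ)/def2-SVP in the gas phase.

On to the single points. The next two use the basis set of the optimisation. One gives a 28.6 kcal/mol barrier above the reactant at its lowest located minimum, in electronic energy at PBE0-D3(BJ)/def2-SVP//B3LYP-D3(BJ)/def2-SVP in the gas phase. The other gives a 30.8 kcal/mol barrier above the reactant at its lowest located minimum, in electronic energy at ωB97X-D/def2-SVP//B3LYP-D3(BJ)/def2-SVP in the gas phase. The remaining two use the other basis set. One of them gives a 28.2 kcal/mol barrier above the reactant at its lowest located minimum, in electronic energy at M06-2X/def2-TZVP//B3LYP-D3(BJ)/def2-SVP in the gas phase. The other gives a 28.9 kcal/mol barrier above the reactant at its lowest located minimum, in electronic energy at ωB97M-V/def2-TZVP//B3LYP-D3(BJ)/def2-SVP in the gas phase.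

What about the two ends of the path? I write down the open-chain product against the ring. The optimisation level has a reaction energy between the reactant and the product, each at its lowest located minimum, in electronic energy at B3LYP-D3(BJ)/def2-SVP in the gas phase that comes to 1.6 kcal/mol. I keep the same order for the single points. I note a reaction energy between the reactant and the product, each at its lowest located minimum, in electronic energy at PBE0-D3(BJ)/def2-SVP//B3LYP-D3(BJ)/def2-SVP in the gas phase that comes to 6.0 kcal/mol. Next stands a reaction energy between the reactant and the product, each at its lowest located minimum, in electronic energy at ωB97X-D/def2-SVP//B3LYP-D3(BJ)/def2-SVP in the gas phase that comes to 5.5 kcal/mol. Then comes a reaction energy between the reactant and the product, each at its lowest located minimum, in electronic energy at M06-2X/def2-TZVP//B3LYP-D3(BJ)/def2-SVP in the gas phase that comes to 0.8 kcal/mol. Last I note a reaction energy between the reactant and the product, each at its lowest located minimum, in electronic energy at ωB97M-V/def2-TZVP//B3LYP-D3(BJ)/def2-SVP in the gas phase that comes to 2.6 kcal/mol.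

Back to the saddle point, and to the second question. I begin again with the pair on the basis set of the optimisation. Going from B3LYP-D3(BJ)/def2-SVP to PBE0-D3(BJ)/def2-SVP//B3LYP-D3(BJ)/def2-SVP, in electronic energy in the gas phase, raises the barrier, counted from the reactant at its lowest located minimum, by 2.6 kcal/mol. Going from B3LYP-D3(BJ)/def2-SVP to ωB97X-D/def2-SVP//B3LYP-D3(BJ)/def2-SVP, in electronic energy in the gas phase, raises the barrier, counted from the reactant at its lowest located minimum, by 4.8 kcal/mol.

Now the remaining pair. Going from B3LYP-D3(BJ)/def2-SVP to M06-2X/def2-TZVP//B3LYP-D3(BJ)/def2-SVP, in electronic energy in the gas phase, raises the barrier, counted from the reactant at its lowest located minimum, by 2.2 kcal/mol. Going from B3LYP-D3(BJ)/def2-SVP to ωB97M-V/def2-TZVP//B3LYP-D3(BJ)/def2-SVP, in electronic energy in the gas phase, raises the barrier, counted from the reactant at its lowest located minimum, by 2.9 kcal/mol.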